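Look at the step below: how high is its barrier, and how much of each new bond stands at the saddle point? Here is the reaction as drawn: `O=C(c1ccccc1)O[C@@H]1[C@@H](O)[C@H]([C@H](O[C@H]1O[C@H]1[C@H]([CH:4]=[CH2:3])C2C(C(=O)OCC=2)=CO1)CO)S.C1CCC(CC1)[C:8]#[N+:7][O-:2]>>O[C@H]1[C@H]([C@H](O[C@@H](O[C@@H]2OC=C3C([C@H]2[C@H:4]2[CH2:3][C:8](C4CCCCC4)=[N:7][O:2]2)=CCOC3=O)[C@@H]1OC(c1ccccc1)=O)CO)S`. The reaction is a cycloaddition of a nitrile oxide to a terminal alkene.

Begin by reading the labels. The substrate carries a vinyl group on a ring carbon: C4 is the inner alkene carbon, bonded to that ring carbon, and C3 is the terminal methylene. The neighbour of that ring carbon holds the sugar through an oxygen. In the cyclohexyl nitrile oxide, C8 bears the cyclohexyl ring and is triply bonded to N7, and N7 holds O2, which carries the negative formal charge.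

Which end of the alkene meets which end of the nitrile oxide? Compare the two sides of the arrow and you can read it off: C3-C8 forms, and C4-O2 forms. C3-C4 falls to a single bond, and C8-N7 falls from a triple to a double bond. The product holds a new five-membered ring. OrbMol v2 (a neural network potential) yielded the coordinates and energies. The potential was fitted to ωB97M-V/def2-TZVPD. A small network trained on like steps at the potential's target DFT level corrected both geometries and energies.

So how long are the new bonds at the saddle point? The optimised structure shows C3-C8 measuring 2.16 Å and C4-O2 at 2.28 Å at the saddle. Compare a C3-C8 distance of 1.51 Å at the path's product end and a C4-O2 distance of 1.44 Å at the product end.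

Do those two contacts carry equal bond order? Here Wiberg bond orders and charges were taken from GFN2-xTB. You find a C3-C8 bond order of 0.28 in the transition structure and a C4-O2 bond order of 0.19. And the bonds inside the partners? The same structure shows a C3-C4 bond order of 1.68, a C8-N7 bond order of 2.11 and an N7-O2 bond order of 1.34.

Which partner gives electrons? The substrate has given up electron density at the transition state, and the cyclohexyl nitrile oxide has taken up electron density at the saddle point.

Now the energies: the zero is the complex of both partners, with gas-phase electronic energy. How high is the climb, then? This step has a barrier of 20.0 kcal/mol. And what about the product side? There you meet a -41.2 kcal/mol reaction energy between the minima at either end. The barrier starts from one conformer and arrangement of the partners, and a lower one may exist.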